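`C[CH2:9][C:6](=[C:7]=N)[NH2:1]`

Reading the reactant off the drawing. C6 carries two substituents: an amino group, N1 with its two hydrogens, and an ethyl group, bonded through its methylene carbon C9. Next to C6 stands C7, which has two double bonds and no substituent: one double bond goes to C6, the other to a terminal nitrogen with a single hydrogen. So the reactant is a ketenimine with the amino and ethyl groups on the same carbon. The step as drawn: `C[CH2:9][C:6](=[C:7]=N)[NH2:1]>>[H]/N=[C:7](/[C-:6]=[NH2+:1])[CH2:9]C`.

What is called its class here: steps of two public data sets, computed anew, whose bonds form, break and change in order between the same elements and in the same pattern as this one's.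

One molecule goes in and one comes out, with the same atoms, so this is an isomerisation. The ethyl group is the part that changes place. C9-C6 breaks and C9-C7 forms, which carries the ethyl group from C6 to the neighbouring C7, with its methyl end untouched. At the saddle point three of the four labelled atoms, C6, C7 and C9, form a ring, and C6-N1, a bond that changes, lies outside it. C6-N1 rises to a double bond, and C6-C7 drops to a single bond. In the product C7 bears the ethyl group and is an imine carbon, double-bonded to the terminal nitrogen with its hydrogen. C6 bears N1 and C7 alone and is drawn with a formal negative charge. N1 keeps its two hydrogens and is drawn with a formal positive charge, so the neutral product holds opposite formal charges on two neighbouring atoms.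

On geometries from B3LYP-D3(BJ)/def2-SVP throughout: electronic energies in the gas phase, with barriers from the minimum at the reactant end of the path.

This step's barrier is 52.6 kcal/mol at M06-2X/def2-TZVP and 52.7 kcal/mol at ωB97M-V/def2-TZVP: it moves by +0.1 kcal/mol.

The class's own record, 116 steps computed alike: a median move of -0.3 kcal/mol, eight of ten from -1.1 kcal/mol to +0.6 kcal/mol: this step lies inside that span.

A small median move, -0.3 kcal/mol: what counts on a next step of this class computed alike is the allowance, 0.9 kcal/mol around the barrier at M06-2X/def2-TZVP with the median added: it held in eight of ten or more of these steps.

On this step itself 52.6 kcal/mol with the median added gives 52.3 kcal/mol, 0.4 kcal/mol from the 52.7 kcal/mol at ωB97M-V/def2-TZVP: within that allowance; without the median added the miss is 0.1 kcal/mol; this step is one of the 116 steps counted.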